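A formyl group has to walk. That was the forecaster's first thought on seeing `C[C@@H:7]([CH:5]=O)[C:1](N)=[O:8]` next to `C/[CH:7]=[C:1](/N)[O:8][CH:5]=O`. I follow the same line. C5 is the formyl carbon. It hangs on C7, the carbon that also bears the methyl group. C7 is joined to C1, and C1 carries the amino group and O8. In the product C5 sits on O8. So C7-C5 breaks and C5-O8 forms. C7-C1 rises to a double bond. C1-O8 drops to a single bond. The reacting atoms C7, C1, O8 and C5 close a ring of four.

Now the forecaster's reasoning. The forecaster reasoned that a shift through so tight a ring should be costly. It thought that C5 would have to hold on to C7 and O8 at once. The forecaster expected the amino group on C1 to push electron density toward O8, and it thought that this would help O8 to attack C5. The forecaster thought that the methyl group on C7 would steady the developing double bond. It reasoned that neither effect should change the cost much. The forecaster judged that the product should lie above the reactant in energy. It reasoned that an amide carbonyl group and a carbon-carbon bond would be traded for a formate ester and an enamine double bond. From that the forecaster expected a late transition state. It pictured the breaking bond as stretched and expected the forming bond to be already close.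

I turn to the calculation. Geometry comes next. The saddle point has C5-O8 at 1.65 Å and C7-C5 at 2.07 Å at the transition state. For reference, the calculation gives C7-C5 measuring 1.52 Å at the reactant end of the path and C5-O8 measuring 1.36 Å at the product end of the path. The motion over the top has a single imaginary frequency of 528i cm-1.

How far have the bonds gone? A word on terms: by bond order is meant the Wiberg bond order in the IAO basis, by charge the IAO charge, at B3LYP-D3(BJ)/def2-SVP. The calculation finds that C5-O8 has made 56% of its change in bond order at the transition state, and that C7-C5 has made 57% of its change in bond order. The other two ring bonds appear as C7-C1 with a bond order of 1.23 and C1-O8 with a bond order of 1.25. On the course of the path, the path has a single stage.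

Now I need the energy. The convention: barriers are counted from the minimum at the reactant end of the path; unless something else is named they are given in electronic energy, in the gas phase, at ωB97M-V/def2-TZVP//B3LYP-D3(BJ)/def2-SVP. The calculation gives a barrier of 49.2 kcal/mol in electronic energy above the minimum at the reactant end of the path at ωB97M-V/def2-TZVP//B3LYP-D3(BJ)/def2-SVP in the gas phase. Across the whole step it gives a reaction energy of 18.6 kcal/mol in electronic energy between the minima at the two ends of the path at ωB97M-V/def2-TZVP//B3LYP-D3(BJ)/def2-SVP in the gas phase.

I go through the guesses one by one. On the height: the blind forecast of 50.0 kcal/mol for the barrier in electronic energy above the minimum at the reactant end of the path at ωB97M-V/def2-TZVP//B3LYP-D3(BJ)/def2-SVP in the gas phase came out 0.8 kcal/mol too high, which counts as a hit. On the forming bond: the blind forecast of 1.80 Å for C5-O8 at the transition state came out 0.15 Å too long, which counts as a hit. On the breaking bond: the forecast of 2.05 Å for C7-C5 came out 0.02 Å too short, which counts as a hit. On the place of the saddle point: the blind forecast that the transition state would be late does not hold: the transition state is central.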